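`COc1ccc([C:3]#[N+:4][O-:1])cc1.CS[CH:8]=[CH2:7]>>COc1ccc([C:3]2=[N:4][O:1][CH2:7][C@H:8]2SC)cc1`

`[CH:3]#[N+:4][O-:1].CS[CH:8]=[CH2:7]>>CS[C@H:8]1[CH:3]=[N:4][O:1][CH2:7]1`

As drawn, from left to right, either reaction is a 1,3-dipolar cycloaddition of a nitrile oxide to an alkene.

Both reactions share one alkene, methyl vinyl sulfide, and one set of reacting atoms. In the alkene, C8 carries the sulfur of the methylsulfanyl group and a hydrogen, and C7 is the methylene end; C8-C7 is the double bond. The nitrile oxide is the chain C3, N4, O1: C3 is triply bonded to N4, N4 bears a formal positive charge, and O1 bears a formal negative charge. Two new bonds form in each reaction: C3-C8 joins the carbon end of the chain to the sulfur-bearing alkene carbon, and O1-C7 joins the oxygen end to the methylene end. No bond breaks. C3-N4 drops to a double bond, and C8-C7 drops to a single bond. The one change between the reactions lies on C3, an atom that gains a bond. In the 4-methoxyphenyl member, C3 carries a benzene ring through a carbon-carbon single bond, with a methoxy group on the ring position opposite that attachment. In the hydrogen member, C3 carries a hydrogen atom. Each product is a neutral isoxazoline, a ring of five atoms running O1, N4, C3, C8, C7. The methylsulfanyl group sits on C8, a stereocentre as drawn, next to C3.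

At 1.0 kcal/mol or less a gap counts as too close to call; either member's barrier starts from the separated molecules; the numbers compared are electronic energies in the gas phase; both levels use one set of geometries, optimised at B3LYP-D3(BJ)/def2-SVP.

The barriers at B3LYP/def2-SVP are 20.7 kcal/mol for the 4-methoxyphenyl member and 19.2 kcal/mol for the hydrogen member; between the two lies a gap of 1.5 kcal/mol, the hydrogen member being the lower.

The 4-methoxyphenyl member's barrier stands at 11.4 kcal/mol and the hydrogen member's at 13.4 kcal/mol at B3LYP-D3(BJ)/def2-SVP; the 4-methoxyphenyl member's is the lower by 2.0 kcal/mol.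

Set against B3LYP/def2-SVP, B3LYP-D3(BJ)/def2-SVP moves the 4-methoxyphenyl member's barrier by -9.3 kcal/mol and the hydrogen member's by -5.8 kcal/mol; the hydrogen member's barrier less the 4-methoxyphenyl member's makes a gap of -1.5 kcal/mol before the change and of +2.0 kcal/mol after, a move of 3.5 kcal/mol.

Over 781 counted pairs, made of 884 reactions of this class, the sizes of the moves have these medians: 7.6 kcal/mol for a barrier, 0.5 kcal/mol for a gap; for eight of ten gaps the move is 1.2 kcal/mol or less; of the 420 pairs whose gap is called at B3LYP/def2-SVP, the order at B3LYP-D3(BJ)/def2-SVP is the same in 353, the reverse in 8 and too close to call in 59; this pair is one of those counted.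

With a further pair of the class in view, the gap at B3LYP/def2-SVP stands for the gap at B3LYP-D3(BJ)/def2-SVP, give or take 1.2 kcal/mol in eight cases of ten; against a gap's 0.5 kcal/mol, a barrier's own median move is 7.6 kcal/mol: twice as much or more; none of these numbers says how accurate either level is.

For this pair the gap's move is 3.5 kcal/mol: beyond the 1.2 kcal/mol that covers eight cases of ten; the order of the two turns round, from the hydrogen member as the lower at B3LYP/def2-SVP to the 4-methoxyphenyl member at B3LYP-D3(BJ)/def2-SVP.

How often such an estimate holds was counted on some computed cases of the class; for further cases it may hold less often.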